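`C[C:9]1(C)[C:8](=O)[O:1][C@@H:4]1c1ccncc1`

As drawn, both substrates are the same four-membered ring ester. O1 sits in the ring between C8 and C4, C8 carries the carbonyl oxygen, C9 carries two methyl groups, and C4 carries one hydrogen and one further group. That further group is the only difference: in `C[C:9]1(C)[C:8](=O)[O:1][C@@H:4]1c1ccncc1` it is a 4-pyridyl ring, and in `CC(C)(C)[C@@H]1OC(=O)C1(C)C` it is a tert-butyl group.

The reaction takes the ring apart. C4-O1 breaks and C9-C8 breaks. O1-C8 rises to a double bond as those two atoms leave in carbon dioxide, and C9-C4 rises to a double bond in the alkene that remains. The swapped group therefore stands directly on an atom that loses a bond, and it ends up on a carbon of the new alkene.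

The forecaster reasoned that C4 would become electron-deficient in the transition state and that the group on it would decide the difference. It reasoned that the pyridyl ring would spread that deficiency through its conjugated π system. The forecaster thought the conjugated alkene product would help the transition state as well. A tert-butyl group should offer only weaker help, with no ring to conjugate with. The forecaster expected the 4-pyridyl member to have the lower barrier, and it guessed a gap in that member's favour.

Barriers are counted from the reactant at its lowest located minimum; unless something else is named they are given in electronic energy, in the gas phase, at ωB97M-V/def2-TZVP//B3LYP-D3(BJ)/def2-SVP. The blind forecast that the 4-pyridyl member would have the lower barrier does not hold: the barrier in electronic energy above the reactant at its lowest located minimum at ωB97M-V/def2-TZVP//B3LYP-D3(BJ)/def2-SVP in the gas phase for the 4-pyridyl member, 45.7 kcal/mol, is higher than that for the tert-butyl member, 40.8 kcal/mol. On the size of the gap, the blind forecast of 4.0 kcal/mol for the gap by which the 4-pyridyl member would lie below the other, both barriers taken in electronic energy above the reactant at its lowest located minimum at ωB97M-V/def2-TZVP//B3LYP-D3(BJ)/def2-SVP in the gas phase, came out 8.9 kcal/mol too large. Read from one member to the other, the barrier in electronic energy above the reactant at its lowest located minimum at ωB97M-V/def2-TZVP//B3LYP-D3(BJ)/def2-SVP in the gas phase of the tert-butyl member lies 4.9 kcal/mol below that of the 4-pyridyl member.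

Now the transition states, where the charges are IAO charges and the bond orders are of Wiberg's kind, in the IAO basis, at B3LYP-D3(BJ)/def2-SVP. The group was swapped on C4. The bond to ask about now is C4-O1, set against the other bond that breaks, C9-C8. C4-O1 is further along than C9-C8 at the transition state of the 4-pyridyl member, and at the transition state of the tert-butyl member, C9-C8 is less advanced than C4-O1. Along the path from ring to fragments, the transition state is central in both members. Turning to the other measures of the ring as it opens, the two members are about the same in the mean share of their change in bond order that the two breaking bonds have made, the charge on C9, the charge on O1, the charge on C8 and the synchronicity, all at the transition state.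

The atom that carries the swapped group is C4. There, the charge on C4 at the transition state of the tert-butyl member, 0.12 e, is more positive than that at the transition state of the 4-pyridyl member, 0.09 e.

The step ends with carbon dioxide and an alkene in both cases. For these two sets of products, the reaction energy in electronic energy between the separate, relaxed molecules of the two sides at ωB97M-V/def2-TZVP//B3LYP-D3(BJ)/def2-SVP in the gas phase for the 4-pyridyl member, -9.4 kcal/mol, is lower than that for the tert-butyl member, -6.1 kcal/mol. One further pair of barriers closes the comparison: the barrier in electronic energy above the reactant at its lowest located minimum at B3LYP-D3(BJ)/def2-SVP in the gas phase for the tert-butyl member, 36.1 kcal/mol, is lower than that for the 4-pyridyl member, 39.3 kcal/mol.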